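`CC(C)(C)[C:2]([O:7][CH2:3][C:6]#[CH:8])=[CH2:1]`

The starting material carries a tert-butyl group on C2, and C2 also holds the oxygen O7 and, through its double bond, the methylene end C1. O7 also holds the methylene C3, which is joined to C6 of the triple bond C6-C8, and C8 bears the terminal hydrogen. The step as drawn is `CC(C)(C)[C:2]([O:7][CH2:3][C:6]#[CH:8])=[CH2:1]>>CC(C)(C)[C:2](=[O:7])[CH2:1][CH:8]=[C:6]=[CH2:3]`. The step drawn here, read from left to right, is a propargyl Claisen-type [3,3]-sigmatropic rearrangement to an allene.

Reading across the arrow, C1-C8 forms and O7-C3 breaks. C2-O7 rises to a double bond and C1-C2 drops to a single bond. C3-C6 rises to a double bond and C6-C8 drops to a double bond. Six atoms, C1, C2, O7, C3, C6 and C8, make up the ring of the transition state. The tert-butyl group takes no part in any of these changes as drawn.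

Anyone planning this step wants one number for its height, and there are several to choose from. How high is the saddle point? How far does that figure move from one kind of energy to the next? Where does the step end up?

For the numbers, the level is ωB97M-V/def2-TZVP//B3LYP-D3(BJ)/def2-SVP in the gas phase and the energies are given in electronic energy, unless something else is named; a barrier is counted from the reactant at its lowest located minimum. The saddle point of this step comes with a barrier of 30.8 kcal/mol in electronic energy above the reactant at its lowest located minimum at ωB97M-V/def2-TZVP//B3LYP-D3(BJ)/def2-SVP in the gas phase.

Zero-point energy is the vibrational energy that a molecule keeps even in its lowest state. With that term in, the same saddle point comes with a barrier of 29.4 kcal/mol in electronic energy with zero-point energy above the reactant at its lowest located minimum at ωB97M-V/def2-TZVP//B3LYP-D3(BJ)/def2-SVP in the gas phase.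

Enthalpy is next in line. For this step the calculation finds a barrier of 29.0 kcal/mol in enthalpy above the reactant at its lowest located minimum at ωB97M-V/def2-TZVP//B3LYP-D3(BJ)/def2-SVP in the gas phase.

Free energy comes after that. The same saddle point now carries a barrier of 30.1 kcal/mol in free energy (harmonic, 1 atm) above the reactant at its lowest located minimum at ωB97M-V/def2-TZVP//B3LYP-D3(BJ)/def2-SVP in the gas phase.

The treatment of the low modes is the next thing to change. That version of the step carries a barrier of 29.9 kcal/mol in free energy (low modes after Grimme, 1 atm) above the reactant at its lowest located minimum at ωB97M-V/def2-TZVP//B3LYP-D3(BJ)/def2-SVP in the gas phase.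

Last comes the standard state, applied to both treatments in turn. The step then carries a barrier of 30.1 kcal/mol in free energy (harmonic, 1 M) above the reactant at its lowest located minimum at ωB97M-V/def2-TZVP//B3LYP-D3(BJ)/def2-SVP in the gas phase. The version with the reworked low modes carries a barrier of 29.9 kcal/mol in free energy (low modes after Grimme, 1 M) above the reactant at its lowest located minimum at ωB97M-V/def2-TZVP//B3LYP-D3(BJ)/def2-SVP in the gas phase.

The path ends at the ketone `[CH2:3]=[C:6]=[CH:8][CH2:1][C:2](=[O:7])C(C)(C)C`, where the tert-butyl group still sits on C2. The step ends with a reaction energy of -23.3 kcal/mol in electronic energy between the minima at the two ends of the path at ωB97M-V/def2-TZVP//B3LYP-D3(BJ)/def2-SVP in the gas phase. The second figure for it is a reaction energy of -25.0 kcal/mol in electronic energy between the minima at the two ends of the path at B3LYP-D3(BJ)/def2-SVP in the gas phase.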